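`C[C:4](=[O:2])/[CH:9]=[CH:5]\[O:6][C:3](C)=O>>C/[C:4]([O:2][C:3](C)=O)=[CH:9]/[CH:5]=[O:6]`

`C[C:3](=O)[O:6]/[CH:5]=[CH:9]\[C:4](c1ccccn1)=[O:2]>>C[C:3](=O)[O:2]/[C:4](c1ccccn1)=[CH:9]\[CH:5]=[O:6]`

Each of the two reactions drawn here, read from left to right, is a 1,5-shift of an acyl group between the two oxygens of an enol ester of a 1,3-dicarbonyl compound.

Same in the methyl member and the 2-pyridyl member: an acetyl group sits on O6, with C3 as its carbonyl carbon, and O6 sits on C5, which is double-bonded to C9. C9 carries the ketone carbon C4, whose carbonyl oxygen is O2. So each reactant is an enol ester and a ketone in one molecule. The bond changes are the same for both: O2-C3 forms and O6-C3 breaks, so C3 is then bonded to O2. In the same step C4-C9 rises to a double bond, C5-O6 rises to a double bond, O2-C4 drops to a single bond and C9-C5 drops to a single bond. The one change between the reactions is the group on C4: a methyl group in the methyl member, and in the 2-pyridyl member a pyridine ring joined through the ring carbon beside its nitrogen. That group sits next to O2, the atom that gains the new bond, and it stays on C4 throughout. Each product is an aldehyde at C5, with O6 as its carbonyl oxygen, and an enol ester at C4, with the acetyl group on O2.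

The two barriers have the same kind of zero: the reactant at its lowest located minimum; the numbers compared are electronic energies in the gas phase; the energies at both levels rest on the geometries optimised at B3LYP-D3(BJ)/def2-SVP; which barrier is the lower is said only for gaps over 1.0 kcal/mol.

At B3LYP/def2-SVP the calculation gives 15.3 kcal/mol for the methyl member and 16.4 kcal/mol for the 2-pyridyl member: the two lie 1.1 kcal/mol apart, and the methyl member has the lower barrier.

For the methyl member the barrier at B3LYP-D3(BJ)/def2-SVP is 13.5 kcal/mol, for the 2-pyridyl member it is 14.4 kcal/mol; at 0.9 kcal/mol apart the two are too close to call.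

With the change of level the methyl member's barrier moves by -1.8 kcal/mol and the 2-pyridyl member's by -2.0 kcal/mol: the gap (the 2-pyridyl member's barrier less the methyl member's) goes from +1.1 kcal/mol to +0.9 kcal/mol and so moves by 0.2 kcal/mol.

Among 311 counted pairs that 235 reactions of the class form, the median size of a barrier's move is 0.6 kcal/mol, that of a gap's move 0.2 kcal/mol; 1.0 kcal/mol or less is the move of eight gaps in ten; the order that is called at B3LYP/def2-SVP, in 179 pairs, stands at B3LYP-D3(BJ)/def2-SVP in 159, is turned round in none and is too close to call in 20; this pair is one of those counted.

Turning to a further pair of the class, carry the gap over from B3LYP/def2-SVP to B3LYP-D3(BJ)/def2-SVP unchanged and allow 1.0 kcal/mol, which covers eight cases of ten; the barriers themselves move at least twice as far: 0.6 kcal/mol in the median against 0.2 kcal/mol; what is counted is what the change of level does to a pair's gap, not the error of either level.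

Here the gap moves by 0.2 kcal/mol, which is within the allowance of 1.0 kcal/mol; the pair's order, called at B3LYP/def2-SVP, comes too close to call at B3LYP-D3(BJ)/def2-SVP.

How often such an estimate holds was counted on some computed cases of the class; for further cases it may hold less often.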